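`O=[C:2]=[CH:4]Br.CCO[CH:1]=[CH2:8]>>CCO[C@H:1]1[C@H:4](Br)[C:2](=O)[CH2:8]1`

`O=[C:2]=[CH2:4].CCO[CH:1]=[CH2:8]>>CCO[CH:1]1[CH2:4][C:2](=O)[CH2:8]1`

One class holds both reactions shown: taken from left to right as drawn, either one is a [2+2] cycloaddition of a ketene with an alkene to a cyclobutanone.

The bromo member and the hydrogen member share one left-hand partner, the ethoxy-substituted alkene with C1 and C8 as its doubly bonded carbons. The other molecule on the left-hand side is in each case a ketene, in which C2 carries the oxygen and is doubly bonded to C4: bromoketene in the bromo member, the parent ketene in the hydrogen member. The right-hand side of each reaction is a single molecule, a four-membered ring of C1, C4, C2 and C8, with the carbonyl oxygen on C2 and the ethoxy group on C1. Two bonds are new on that side, C4-C1 and C2-C8. C4-C2 drops to a single bond, and so does C8-C1. The one changed group is a substituent on C4: a bromine atom in the bromo member, a hydrogen atom in the hydrogen member. It sits directly on C4, an atom whose bonds change, on both sides of the reaction.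

One definition serves both members: right-hand side less left-hand side, taken between the separate, relaxed molecules of the two sides; which member has the lower, that is the more negative, reaction energy is said only for differences above 1.0 kcal/mol; the reaction energies compared are electronic ones, from the single level B3LYP-D3(BJ)/def2-SVP; the same structures, those optimised in the gas phase, are used in both media.

In the gas phase the bromo member shows a reaction energy of -31.0 kcal/mol, the hydrogen member one of -22.8 kcal/mol; the two differ by 8.2 kcal/mol, with the bromo member the lower.

For the reaction energy in a conductor-like polarizable continuum model of acetonitrile the calculation returns -32.7 kcal/mol for the bromo member and -23.8 kcal/mol for the hydrogen member; the difference comes to 8.9 kcal/mol, and the lower value belongs to the bromo member.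

On paper, the hydrogen member's reaction forwards and the bromo member's backwards add up to an exchange, whose energy is the hydrogen member's reaction energy less the bromo member's.

As the medium changes, the bromo member's reaction energy shifts by -1.7 kcal/mol, the hydrogen member's by -1.0 kcal/mol: the difference goes from +8.2 kcal/mol to +8.9 kcal/mol, a change of 0.7 kcal/mol.

From 58 reactions of this class 45 pairs were formed and counted: signs aside, the median is 1.5 kcal/mol for a reaction energy's shift and 0.5 kcal/mol for a difference's change, and 0.8 kcal/mol bounds the change in eight pairs out of ten; 39 pairs can be ranked in the gas phase, and in the conductor-like model of acetonitrile the ranking is unchanged in 39, reversed in none and lost, as too close, in none; this pair was itself counted.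

For one more pair from the class, the difference in the gas phase is kept as the estimate in the conductor-like model of acetonitrile, with 0.8 kcal/mol either way covering eight cases out of ten; the lower member stays the lower in 39 of 39 pairs that can be ranked; one reaction energy alone shifts by 1.5 kcal/mol in the median, at least double the 0.5 kcal/mol of a difference; agreement between the two settings is counted; the accuracy of the continuum model is a separate matter.

For this pair the rule is off by 0.7 kcal/mol, a miss within the 0.8 kcal/mol that covers eight pairs in ten; the ranking is the same both times: the bromo member lies lower in the gas phase and in the conductor-like model of acetonitrile.

How often such an estimate holds was counted on some computed cases of the class; for further cases it may hold less often.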